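`C[CH3:4].[H]/N=[C:6](/C)[N:3](N)N`

Notes to self on the exchange between ethane and the amidine-type partner. On seeing the structures, the forecaster thought of a four-centre swap with no helper anywhere. It reasoned that neither partner would act as a strong acid or base, and it reasoned that no polar leaving group would be there to take up charge. The forecaster pictured a neutral, tight ring of partial bonds among the reacting atoms. It argued that the hydrogen of ethane should be hard to pull off, and that the new carbon-carbon bond would have to form at a carbon that is giving up its nitrogen. The imine function and the two amino groups on N3 were thought to help a bit, but the forecaster judged these effects to be weak. From all this it expected a very high barrier of a largely intrinsic kind. The forecaster assumed that the bonds traded in and the bonds gained would about balance in energy. A balanced exchange should then have a central transition state, in the forecaster's view. It pictured the hydrogen roughly equidistant from C4 and N3, so that N3-H4 would be a stretched contact. The forming bond C6-C4 was expected to be still long.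

For my own bookkeeping, the structures as drawn. The reactants are `C[CH3:4]` and `[H]/N=[C:6](/C)[N:3](N)N`; the products are `[H]/N=[C:6](/C)[CH2:4]C` and `N[NH:3]N`. C6 is the imine carbon, and it carries a methyl group and N3. N3 carries two amino groups. Between reactants and products C6-C4 forms and N3-H4 forms, while C4-H4 breaks and N3-C6 breaks. At the transition state the reacting atoms C4, H4, N3 and C6 make a ring of four atoms.

Bond orders (Wiberg, IAO basis) and IAO charges are ours, at B3LYP-D3(BJ)/def2-SVP on the geometries of the RGD1 data set. The saddle point and the energies are that set's own: electronic energies at B3LYP-D3/TZVP in the gas phase, each side as the set optimised it, each molecule on its own. The set assigned the saddle point to this reaction with a trained classifier, and it reports no path followed from it at a DFT level.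

Geometry of the ring comes up as the opening question. For the carbon-carbon contact the optimised saddle point has a C6-C4 distance of 2.38 Å at the transition state. Checking that against the blind number: the forecast of 2.20 Å for C6-C4 is 0.18 Å shorter than the calculated value. The hydrogen sits at an N3-H4 distance of 1.09 Å. The forecast of 1.40 Å for N3-H4 is 0.31 Å longer than the calculated value. The two bonds that break show a C4-H4 distance of 1.80 Å and an N3-C6 distance of 1.60 Å. The hydrogen thus sits closer to N3 than to C4, against the forecaster's roughly equidistant picture.

Next, what the bond orders say about the same picture. On the hydrogen side: C4-H4 stands at 81% of its change in bond order, and N3-H4 stands at 71% of its change in bond order. On the heavy-atom side: C6-C4 stands at 28% of its change in bond order, and N3-C6 stands at 32% of its change in bond order. Setting the two forming bonds side by side, the bond order of C6-C4 at the transition state, 0.28, is smaller than that of N3-H4, 0.65. For the two breaking bonds, the bond order of C4-H4 at the transition state, 0.18, is smaller than that of N3-C6, 0.75. Worth writing down for the heavy-atom pair: N3-C6 and C6-C4 are about equally far along at the transition state. The spread among the four bonds is condensed into a synchronicity of 0.71 at the transition state. Averaging the shares, on average the four forming and breaking bonds stand at 53% of their change in bond order at the transition state. As to where the saddle point stands between the two sides, the blind forecast that the transition state would be central holds: the saddle point is central.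

Now the energies. Reactants against products, the calculation gives a reaction energy of 6.9 kcal/mol. For the way back there is a reverse barrier above the separate products that comes to 73.9 kcal/mol. In the forward direction the computed climb is a barrier of 80.8 kcal/mol above the separate reactants. Set beside this number, the blind forecast of 68.0 kcal/mol for the barrier lies 12.8 kcal/mol under the calculated value.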